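What the forecaster could see in this case was a drawing: the reactants, the products and the bonds that change between them. It could see no number of the calculation, neither an energy nor a length. The reaction is drawn as `c1(=O)cc(c(c2n1[C@H]([C@@]([O-:9])(OCC(F)(F)F)[NH2+:2]CCC)CS2)OC)Cc1c2c(cccc2)ccc1.c1ccc[nH:5][c:6]1=[O:10]>>O([C@@]([NH:2]CCC)([C@H]1n2c(c(OC)c(Cc3cccc4c3cccc4)cc2=O)SC1)[OH:9])CC(F)(F)F.[OH:10][c:6]1[n:5]cccc1`. On the left, N2 bears a positive formal charge and carries H2, while O9 bears a negative formal charge. Both are bonded to one carbon, which also carries the trifluoroethoxy group. The pyridone carries H5 on N5, and O10 is bonded to C6. On the right, O9 carries the former H5 and O10 carries the former H2. Two bonds form, O9-H5 and H2-O10, and two break, N2-H2 and N5-H5.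

What happens here is a proton relay via 2-pyridone which converts a zwitterionic tetrahedral adduct into the neutral one.

The forecaster reasoned that separated charges on atoms bonded to the same carbon would be poorly stabilised in the gas phase. It expected neutralisation to be strongly downhill, even after paying for what it mistook for the less favoured tautomer of the shuttle; in the gas phase the hydroxypyridine is in fact slightly more stable than the pyridone. The forecaster judged O9 to be a powerful base and the group at N2 to be a fairly strong acid. The barrier should then be very small, mostly the cost of compressing the ring and stretching two polarised bonds. The forecaster reasoned that O9 would pull H5 first, and that the transfer of H2 would come second. H2 should therefore still belong mainly to N2 at the highest point. The N2-H2 bond should be stretched only moderately beyond a normal one, and H2-O10 should remain long.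

The origin of both geometries and energies is a neural network potential named OrbMol v2. For all that comes below, barriers start from the path's first minimum, as gas-phase electronic energy; at the reactant end the molecules lie together as one complex. The calculation assigns the step a 4.6 kcal/mol barrier. The blind forecast of 3.0 kcal/mol for the barrier came out 1.6 kcal/mol too low. The step also carries a -0.3 kcal/mol reaction energy, between the path's two minima, with the products together as one complex. At this level and between these minima, the step is less downhill than the forecaster expected. The barrier starts from a single conformer and arrangement of the partners, and a lower one may exist.

The geometry comes next, and with it the bonding around the two hydrogens. GFN2-xTB yielded the bond orders, of Wiberg's kind. H5 comes up for inspection at N5, with N5-H5 at 1.05 Å at the reactant end of the path and an N5-H5 distance of 1.37 Å in the transition structure. On the O9 side, the same hydrogen shows an O9-H5 length of 0.99 Å in the path's last minimum and an O9-H5 distance of 1.14 Å in the transition state. The bonding of H5 comes to a bond order of 0.52 for O9-H5 and a bond order of 0.35 for N5-H5. The bonding of H2 comes to a bond order of 0.72 for N2-H2 and a bond order of 0.17 for H2-O10. On the pyridone, the optimised structure shows a bond order of 1.39 for O10-C6.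

The distances around H2 remain. At N2, the geometries give N2-H2 of length 1.04 Å at the path's reactant end and an N2-H2 distance of 1.09 Å in the transition state. The forecast of 1.17 Å for N2-H2 came out 0.08 Å too long. At O10, the corresponding distances are an H2-O10 distance of 1.00 Å at the path's product end and an H2-O10 distance of 1.53 Å at the saddle point. The forecast of 1.40 Å for H2-O10 proved 0.13 Å too short. The potential was fitted to ωB97M-V with def2-TZVPD. The energy of the saddle point was lowered by three tenths of a kcal/mol, to match DFT on like steps. Electronic energies include no zero-point energy, while a hydrogen moves in this step. The drawing leaves out a hydrogen bond from a hydrogen on nitrogen of the substrate to a carbonyl oxygen of the substrate, present at the start and at the saddle point.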